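Start at the reactant end, where every bond is still as drawn. The reactant is `C[C-:9]1C[CH2:7][O:8][N:6]=[NH+:3]1`, a six-membered ring. Going round it: C9 carries a methyl group and a formal negative charge, next comes an unlabelled methylene carbon, then the methylene C7, then O8, then N6, then N3, which carries a hydrogen and a formal positive charge and is joined back to C9. The product is `C[C:9]1([NH:3][N:6]=[O:8])C[CH2:7]1`. Here C9, the unlabelled methylene carbon and C7 make up a three-membered ring, and the chain of N3, N6 and O8 hangs from C9 as a side arm that ends in a nitrogen-oxygen double bond.

Comparing the two drawings gives the list of jobs. C9-C7 forms, and this new bond closes the small ring. C7-O8 breaks, and this opens the six-membered ring. C7 is the atom that changes partners: it gives up oxygen and takes up carbon.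

What is open? How high is the top of the path? Where in the course of the bond changes does the top lie? And how do the two bonds at C7 stand relative to each other when the molecule gets there?

Two conventions come in at this point. On the energies, barriers are counted from the minimum at the reactant end of the path; unless something else is named they are given in electronic energy, in the gas phase, at B3LYP-D3(BJ)/def2-SVP. On the bonds, by bond order is meant the Wiberg bond order in the IAO basis.

Now walk along the path and keep an eye on C7, with its old partner O8 on one side and its new partner C9 on the other. As for the location of the top, the transition state lies at 48% of the stretch of the path in which the bonds change. At that very spot, 48% into the stretch of the path in which the bonds change, the electronic energy at B3LYP-D3(BJ)/def2-SVP in the gas phase stands at 37.3 kcal/mol above the minimum at the reactant end of the path; C9-C7 is 2.22 Å long (bond order 0.41), C7-O8 is 2.18 Å long (0.36). For the two bonds at C7 set against each other, at the transition state, C9-C7 is less advanced than C7-O8. Do the changes come in separate bursts or in a single sweep? In the calculation, along the path the bonds change in one stage.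

The height of the path is then a barrier of 37.3 kcal/mol in electronic energy above the minimum at the reactant end of the path at B3LYP-D3(BJ)/def2-SVP in the gas phase. A single-point energy on the same geometries yields a barrier of 42.0 kcal/mol in electronic energy above the minimum at the reactant end of the path at ωB97M-V/def2-TZVP//B3LYP-D3(BJ)/def2-SVP in the gas phase.

Past the top, the thing to look at is again the pair of distances from C7, one to the oxygen it is leaving and one to the carbon it is joining, along with the energy still held by the molecule. On the product side, 74% into the stretch of the path in which the bonds change, the electronic energy at B3LYP-D3(BJ)/def2-SVP in the gas phase stands at 29.6 kcal/mol above the minimum at the reactant end of the path; C9-C7 is 2.01 Å long (bond order 0.68), C7-O8 is 2.40 Å long (0.15).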